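Question: for the step `Clc1ccc([C@H:6]2[CH:2]=[CH:8][CH2:4][CH:10]=[CH:11]2)cc1>>Clc1ccc(-[c:6]2[cH:2][cH:8][cH:4][cH:10][cH:11]2)cc1.[H][H]`, which bonds change between which atoms, and what is its barrier?

The step drawn here, read from left to right, is a loss of dihydrogen from a cyclohexa-1,4-diene to an arene.

The bonds to be made and broken are these: H6-H4 forms, C6-H6 breaks and C4-H4 breaks. That is one new bond and two broken ones. The reactant holds a six-membered carbon ring, read round as C6, C2, C8, C4, C10, C11 and back to C6. It has two drawn double bonds, C2-C8 and C10-C11, and two saturated ring carbons, C6 and C4. These two carbons stand opposite each other in the ring, with C2 and C8 between them on one side and C11 and C10 on the other. C6 bears H6 and a phenyl ring that carries chlorine para to C6. C4 bears H4 and a second hydrogen, which stays on C4. C2, C8, C10 and C11 each bear one hydrogen. H6 and H4 therefore start on different ring carbons and end as one molecule. The chlorophenyl ring has none of its bonds on the list of changes.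

The ring bonds change as well. C6-C2, C6-C11, C8-C4 and C4-C10 are drawn single in the reactant, and each gains double-bond character. C2-C8 and C10-C11 each pass from a drawn double bond to a bond of the new arene ring. Beside dihydrogen, the product has that new ring, made of C6, C2, C8, C4, C10 and C11, joined through C6 to the chlorophenyl ring. C6 now bears no hydrogen, and C4 bears one.

Both barriers count from the reactant at its lowest located minimum, at B3LYP-D3(BJ)/def2-SVP, with geometries and harmonic frequencies of that level, as an ideal gas at 298.15 K and 1 atm; in this class one molecule passes through the saddle point.

Added here are the changes in zero-point energy and thermal enthalpy and the entropy term, which is minus the temperature times the change in entropy.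

This reaction's barrier: 45.2 kcal/mol in electronic energy, 41.1 kcal/mol in free energy; the correction is -4.1 kcal/mol.

Four in five of 74 counted reactions of the class show a correction from -4.3 kcal/mol to -3.5 kcal/mol, median -4.0 kcal/mol; here it lies inside that range.

For a further reaction of the class: its electronic barrier less 4.0 kcal/mol, margin 0.5 kcal/mol: enough in at least four of five counted reactions.

What the median correction gives here, 41.2 kcal/mol, misses the computed 41.1 kcal/mol by 0.1 kcal/mol: inside the margin.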